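An acetyl group and two methyl groups sit on the three nitrogens of one reactant, and a methyl group and a hydrogen sit on the two alkyne carbons of the other: `CC(=O)[N-:9]/[N+:8](C)=[N:7]/C.C[C:5]#[CH:2]>>CC(=O)[N:9]1[N:8](C)[N:7](C)[C:5](C)=[CH:2]1`.

The step drawn here, read from left to right, is a 1,3-dipolar cycloaddition of an azimine to an alkyne.

What does each nitrogen of the azimine `CC(=O)[N-:9]/[N+:8](C)=[N:7]/C` carry? N9, at one end of the chain, bears the acetyl group and the formal negative charge. N8, in the middle, bears a methyl group and the formal positive charge. N7, at the other end, bears the remaining methyl group and is drawn with a double bond to N8.

Which carbon of the alkyne `C[C:5]#[CH:2]` meets which nitrogen? The new bond N7-C5 joins N7 to the carbon bearing the methyl group. The new bond N9-C2 joins N9 to the terminal carbon, which bears the hydrogen.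

What becomes of the multiple bonds? N7-N8 drops to a single bond, and C5-C2, a triple bond in the alkyne, is a double bond in the product.

What is the product? `CC(=O)[N:9]1[N:8](C)[N:7](C)[C:5](C)=[CH:2]1` is a five-membered ring of N9, N8, N7, C5 and C2, and it carries no formal charges.

Barriers are heights above the separated molecules; no structure was relaxed in a solvent model: each such model acts on the gas-phase geometries as they are; the level is B3LYP-D3(BJ)/def2-SVP throughout, and the kind of energy is electronic.

This step's barrier stands at 11.3 kcal/mol in a conductor-like polarizable continuum model of acetonitrile and at 10.8 kcal/mol in the SMD (solvation model based on density) continuum model of acetonitrile: a change of -0.5 kcal/mol.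

Looking at all 418 counted steps of this class, eight of ten shifts lie from -1.5 kcal/mol to -0.5 kcal/mol, around a median of -1.0 kcal/mol; this step, itself counted, lies at the upper edge of that span.

When a further step of the class is taken up, its barrier in the conductor-like model of acetonitrile less 1.0 kcal/mol stands for the one in the SMD model of acetonitrile, in most cases within 0.5 kcal/mol, the farthest that the span runs from its median; such a margin leaves each model's own error aside.

Taking this step as the case, 11.3 kcal/mol less 1.0 kcal/mol is 10.3 kcal/mol, beside 10.8 kcal/mol computed in the SMD model of acetonitrile, and that leaves 0.5 kcal/mol, inside the margin; the barrier in the conductor-like model of acetonitrile, left as it is, lies just as far from the value computed in the SMD model of acetonitrile, 0.5 kcal/mol.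

How often such an estimate holds was counted on some computed cases of the class; for further cases it may hold less often.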